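`CCc1ccc2[nH]cc([C:4](CCC(C)C)=[O:8])c(=O)c2c1.[FeH2:3]<-1<-2(<-[C-]#[O+])<-[P:9](C)(CC[NH:5]1CC[P:1]2(C)C)C`

I begin with the organic partner. Its ketone carbon C4 carries O8 and a branched alkyl chain. C4 is bound to a ring carbon beside the ring carbonyl of a quinolone, and an ethyl group sits on the benzene ring of that quinolone. The ring nitrogen carries a hydrogen. Now I write out the whole step.

`CCc1ccc2[nH]cc([C:4](CCC(C)C)=[O:8])c(=O)c2c1.[FeH2:3]<-1<-2(<-[C-]#[O+])<-[P:9](C)(CC[NH:5]1CC[P:1]2(C)C)C>>CCc1ccc2[nH]cc([C@H:4](CCC(C)C)[O-:8])c(=O)c2c1.[FeH+:3]<-1<-2(<-[NH:5](CC[P:9]2(C)C)CC[P:1]1(C)C)<-[C-]#[O+]`

What happens here is the shift of a hydride from a pincer complex of iron to a carbonyl group, as far as the ion pair. I take stock of the setup first. The two drawn molecules lie together as a single complex at the start. The source of both energies and geometries is the neural network potential OrbMol v2. All three points were computed with paired spins, as a singlet.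

Now I read the metal. At the start Fe3 bears carbon monoxide and an amine pincer with two dimethylphosphino arms. An ethylene bridge joins N5 to P1, and another joins N5 to P9. Fe3 also carries the hydrides H3a and H3b, and N5 carries H5. Next I look for the atoms that move. As the drawing has it, C4-H3b forms, and Fe3-H3b breaks. In the drawn final form, C4 carries the former H3b, O8, the chain and the ring carbon. O8 has the negative charge and Fe3 the positive charge. H3a and the carbon monoxide remain on Fe3.

The drawing leaves me with questions. Does H3b part from Fe3 completely? What becomes of H5?

I go through the shape in order, starting with the ends. Bond lengths at the start and the end are left out, as too few were checked. C4-H3b stands at 1.65 Å at the top of the barrier, and at the top of the barrier Fe3-H3b is 1.65 Å. O8-C4 is 1.26 Å at the top of the barrier. I turn to the amine hydrogen. N5-H5 is 1.03 Å at the top of the barrier, and O8···H5 is 1.78 Å at the top of the barrier. Then I check the rest of the metal. Fe3-H3a comes to 1.54 Å at the top of the barrier. Fe3-N5 measures 2.06 Å at the top of the barrier. Fe3-P9 is 2.18 Å at the top of the barrier, and at the top of the barrier Fe3-P1 stands at 2.17 Å. I move on to the final form. Though it is not drawn, at the end H3b is still held by Fe3 as well. H5 stays on N5, and at the end it holds O8 in an ion pair, and its own move was not followed.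

Last come the energies. OrbMol v2 imitates ωB97M-V/def2-TZVPD; a small network trained at that level on similar steps corrected its electronic energies. Electronic energies contain no zero-point energy, and a hydrogen moves in this step. Counting starts at the starting form, with gas-phase electronic energy. This step carries a 5.9 kcal/mol barrier. One arrangement and conformer of the partners was followed, and a lower one may exist. I finish with the two ends. End minus start is -0.7 kcal/mol, too little to call one the lower.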